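Notes to self on `C[N-:9][N:4]([N:2]=[NH2+])[C:7](=O)O>>C[N:9]([C:7](=O)O)/[N:4]=[N:2]/N`. Reading the reactant `C[N-:9][N:4]([N:2]=[NH2+])[C:7](=O)O` as drawn: N9 carries a methyl group and a formal negative charge, and it is bonded to N4. N4 holds three things, namely N9, the carboxylic acid carbon C7, and N2, which is drawn double-bonded to a terminal nitrogen with a formal positive charge. In the product `C[N:9](/[N:4]=[N:2]/N)[C:7](=O)O` the acid group sits on N9, and no formal charges are drawn. So the carboxyl group moves from one nitrogen to its direct neighbour: N9-C7 forms and C7-N4 breaks. N4-N2 rises to a double bond, and the bond between N2 and the terminal nitrogen drops to a single bond. The three atoms N9, N4 and C7 make up the ring at the transition state.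

How high is the barrier for this shift, and what does that height come to in time?

For the energies, the level is ωB97M-V/def2-TZVP//B3LYP-D3(BJ)/def2-SVP in the gas phase and the energies are given in free energy (low modes after Grimme, 1 M), unless something else is named; a barrier is counted from the minimum at the reactant end of the path. The calculation finds a barrier in free energy (low modes after Grimme, 1 M) above the minimum at the reactant end of the path at ωB97M-V/def2-TZVP//B3LYP-D3(BJ)/def2-SVP in the gas phase that comes to 24.8 kcal/mol.

Two definitions before the numbers. The rate constant is what transition state theory gives for a free-energy barrier at one stated temperature, for the gas phase. The half-life is the time after which half of the starting molecules are left at that rate constant; only one molecule reacts here, so no concentration enters.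

Carrying the barrier through the theory leads to an Eyring rate constant of 3.8 x 10^-6 s-1 at 298.15 K (25 °C), from the free energy (low modes after Grimme, 1 M) barrier carried to that temperature. This corresponds to a half-life of 2.1 d at 298.15 K (25 °C), from the free energy (low modes after Grimme, 1 M) barrier carried to that temperature. That is a time counted in days. Read both numbers with this caution attached.

None of these times is sharper than the barrier behind it, and a barrier at this level may be off by 3 to 5 kcal/mol, which at room temperature is a factor of about 160 to 4,600 in rate.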